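As drawn, the starting material is a protonated aldehyde attached to a carbon that carries a terminal methylene group and a hydrazine nitrogen; that nitrogen holds an anionic methylene carbon and an amino group. The product is an amino alcohol next to the same alkene, now with an imine nitrogen.

`[H]/[O+]=[CH:7]\[C:1](=[CH2:3])[N:8]([CH2-:4])[NH2:6]>>O[CH:7]([C:1](=[CH2:3])[N:8]=[CH2:4])[NH2:6]`

The amino group changes its place: C7-N6 forms and N6-N8 breaks.

Reactant end of the path, transition state, product end: in that order, the labelled atoms' IAO charges, at B3LYP-D3(BJ)/def2-SVP, in e: C4 -0.28, -0.56, -0.09; N8 0.08, -0.03, -0.22; N6 -0.43, -0.26, -0.54; C7 0.05, 0.17, 0.19; C1 0.03, 0.04, 0.09; C3 -0.60, -0.45, -0.35.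

C4 is the methylene carbon drawn with the formal negative sign, bonded to the hydrazine nitrogen, and N6 is the nitrogen of the amino group; at the transition state C4 is more negative than at the reactant end of the path, by 0.28 e, and than at the product end, by 0.47 e; at the transition state N6 is more positive than at the reactant end of the path, by 0.17 e, and than at the product end, by 0.28 e.

The Wiberg bond orders (IAO basis, at B3LYP-D3(BJ)/def2-SVP) of the bonds that change, again at the reactant end of the path, the transition state and the product end: C7-N6 0.02, 0.55, 1.05; N6-N8 1.02, 0.95, 0.01; C4-N8 1.40, 1.14, 1.94; C7-C1 1.35, 1.02, 0.96; C1-C3 1.40, 1.67, 1.84; the bond from C7 to the unlabelled oxygen also changes, from double to single as drawn.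

N6 is tied to the hydrazine nitrogen N8 in the reactant and to the former aldehyde carbon C7 in the product, and of the bonds that form or break, C7-N6, which forms, has come furthest at the transition state, 51% of its change in bond order, and N6-N8, which breaks, least, 7%.

Over the bonds that form or break (C7-N6 and N6-N8), and not over those that only change their order, the synchronicity at the transition state comes to 0.24; at 1 all of them would have gone through the same share of their change in bond order.

The Wiberg orders of an atom's own changing bonds, summed at the reactant end of the path, then at the transition state, then at the product end: N6 (C7-N6 and N6-N8): 1.04, 1.50, 1.06, with its highest value at the transition state.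

Where a labelled nitrogen or oxygen atom with two or more changing bonds is more positive at the transition state than at either end of the path, the sum of these bonds' orders is highest at the transition state, by 0.10 or more against both ends, in 97 of every 100 such atoms in the steps computed for this set as this one was, neither highest nor lowest by that much in 2, and lowest in 1; N6 belongs to the 97 with the highest sum at the transition state.

For the step that takes the amino group from N8 to C7 the calculation gives a 24.0 kcal/mol barrier in electronic energy above the minimum at the reactant end of the path at ωB97M-V/def2-TZVP//B3LYP-D3(BJ)/def2-SVP in the gas phase.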